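Start with what the four paths share. The same two molecules meet, `CC(=O)[N-:1]/[N+:7](C)=[N:2]/C` and `CO/[CH:6]=[CH:9]/C`. Look at the nitrogen chain: N1 carries the acetyl group and a formal negative charge, N7 carries a methyl group and a formal positive charge, and N2 carries a methyl group. Now look at the alkene: C6 carries the methoxy group, and C9 carries a methyl group. What has to happen? Two new bonds form, each from an end nitrogen to an alkene carbon. Count the atoms with me: C6, C9, N2, N7 and N1 make up a five-membered ring in every product. N2-N7 drops to a single bond, and C6-C9 drops to a single bond.

So where is the fork? It lies in two choices. One is the pairing of the atoms: paths 2 and 1 form N2-C9 and N1-C6, as in `CC(=O)[N-:1]/[N+:7](C)=[N:2]/C.CO/[CH:6]=[CH:9]/C>>CO[C@@H:6]1[N:1](C(C)=O)[N:7](C)[N:2](C)[C@H:9]1C`, while paths 3 and 4 form N2-C6 and N1-C9, as in `CC(=O)[N-:1]/[N+:7](C)=[N:2]/C.CO/[CH:6]=[CH:9]/C>>CO[C@@H:6]1[N:2](C)[N:7](C)[N:1](C(C)=O)[C@H:9]1C`. The other is a name within each pairing: path 2 is exo and path 1 is endo, while path 3 is endo and path 4 is exo. Endo and exo go by the alkene's methyl group here, and not by its ether group. Path 2 ends at `CO[C@H]1[C@H](C)N(C)N(C)N1C(C)=O`, path 1 at `CO[C@@H]1[C@@H](C)N(C)N(C)N1C(C)=O`, path 3 at `CO[C@H]1[C@H](C)N(C(C)=O)N(C)N1C` and path 4 at `CO[C@@H]1[C@@H](C)N(C(C)=O)N(C)N1C`. Within each pairing these products are mirror images, but the hand drawn is arbitrary: each path gives both enantiomers.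

What do you want to know now? How far have the new bonds come at each transition state? How high is each barrier? Where do the charges differ? And what do the reaction energies do beside the barriers?

Before you follow the paths, one convention: the bond orders are of Wiberg's kind, in the IAO basis and the charges are IAO charges, at B3LYP-D3(BJ)/def2-SVP.

Take path 2, and ask how far each new bond has come. N2-C9 has made 38% of its change in bond order at the transition state of path 2, and N1-C6 has made 29% of its change in bond order. On this path, the transition state of path 2 is early.

Path 1 pairs the same atoms under the other name. N2-C9 has made 42% of its change in bond order at the transition state of path 1, and N1-C6 has made 35% of its change in bond order. Here, the transition state of path 1 is early.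

Turn to the other pairing, with path 3. N2-C6 has made 42% of its change in bond order at the transition state of path 3, and N1-C9 has made 35% of its change in bond order. For this path, the transition state of path 3 is early.

What about path 4? N2-C6 has made 41% of its change in bond order at the transition state of path 4, and N1-C9 has made 42% of its change in bond order. At the transition state of path 4, N1-C9 and N2-C6 are about equally far along, and the transition state of path 4 is central.

How high are the four barriers? Here is the convention for every energy you meet from now on: unless something else is named, an energy here is an electronic energy at ωB97M-V/def2-TZVP on geometries from B3LYP-D3(BJ)/def2-SVP in the gas phase, and a barrier is counted from the separated molecules. The calculation places the paths like this: in rising order of the barrier in electronic energy above the separated molecules at ωB97M-V/def2-TZVP//B3LYP-D3(BJ)/def2-SVP in the gas phase: path 2, 6.7 kcal/mol; path 3, 13.9 kcal/mol, and path 1, 14.2 kcal/mol, about the same; path 4, 16.6 kcal/mol.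

Set path 2 beside path 3: the barrier in electronic energy above the separated molecules at ωB97M-V/def2-TZVP//B3LYP-D3(BJ)/def2-SVP in the gas phase of path 2 lies 7.2 kcal/mol below that of path 3. Path 2 is favoured over path 3, of the paths computed. Two other pairs complete the comparison: the barrier in electronic energy above the separated molecules at ωB97M-V/def2-TZVP//B3LYP-D3(BJ)/def2-SVP in the gas phase of path 1 lies 7.5 kcal/mol above that of path 2, and the barrier in electronic energy above the separated molecules at ωB97M-V/def2-TZVP//B3LYP-D3(BJ)/def2-SVP in the gas phase of path 4 lies 9.9 kcal/mol above that of path 2. Across the four paths you have a range of 9.9 kcal/mol between the lowest and the highest value of the barrier in electronic energy above the separated molecules at ωB97M-V/def2-TZVP//B3LYP-D3(BJ)/def2-SVP in the gas phase in the series.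

Where do the transition states differ? Begin with the nitrogen that bears the acetyl group. In rising order of the charge on N1 at the transition state: path 2, -0.29 e, and path 3, -0.29 e, and path 1, -0.27 e, about the same; path 4, -0.23 e.

Now take N2 and the two carbons, path by path, and keep the pairings in mind: paths 2 and 1 join N2 to C9, and paths 3 and 4 join N2 to C6. On path 2 you find -0.22 e on N2 at the transition state of path 2, -0.13 e on C9 and 0.08 e on C6. Path 1 shows -0.19 e on N2 at the transition state of path 1, -0.17 e on C9 and 0.12 e on C6. Path 3 shows -0.20 e on N2 at the transition state of path 3, 0.09 e on C6 and -0.15 e on C9. Path 4 shows -0.20 e on N2 at the transition state of path 4, 0.06 e on C6 and -0.10 e on C9.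

A second set of barriers belongs beside the first, and you can compare the two for yourself. Here you meet a barrier on path 2 of -0.6 kcal/mol in electronic energy above the separated molecules at B3LYP-D3(BJ)/def2-SVP in the gas phase. Next comes a barrier on path 1 of 5.5 kcal/mol in electronic energy above the separated molecules at B3LYP-D3(BJ)/def2-SVP in the gas phase. Then comes a barrier on path 3 of 7.1 kcal/mol in electronic energy above the separated molecules at B3LYP-D3(BJ)/def2-SVP in the gas phase. The set closes with a barrier on path 4 of 9.1 kcal/mol in electronic energy above the separated molecules at B3LYP-D3(BJ)/def2-SVP in the gas phase.

Now the reaction energies. In rising order of the reaction energy in electronic energy between the separate, relaxed molecules of the two sides at ωB97M-V/def2-TZVP//B3LYP-D3(BJ)/def2-SVP in the gas phase: path 2, -53.9 kcal/mol, and path 1, -53.8 kcal/mol, about the same; path 3, -47.1 kcal/mol, and path 4, -47.0 kcal/mol, about the same. The small gap between the enantiomers within each pairing can only come from the conformers computed. Does the reaction energy go along with the barrier here?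

Among the four paths, in every pair that differs in both, the lower barrier in electronic energy above the separated molecules at ωB97M-V/def2-TZVP//B3LYP-D3(BJ)/def2-SVP in the gas phase goes with the lower reaction energy between the separate, relaxed molecules of the two sides; in two further pairs the barrier differs though the reaction energy does not.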